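`c1ccc([N+:2](=[CH2:4])[O-:8])cc1.CC/[CH:9]=[CH:5]/C=O`

Reading the groups off the drawing: a phenyl group sits on N2 in `c1ccc([N+:2](=[CH2:4])[O-:8])cc1`, and in `CC/[CH:9]=[CH:5]/C=O` an ethyl group sits on C9 and a formyl group on C5. The right side is one molecule, `CC[C@@H:9]1[CH2:4][N:2](c2ccccc2)[O:8][C@H:5]1C=O`. The step drawn here, read from left to right, is a 1,3-dipolar cycloaddition of a nitrone to an alkene.

Left side, one molecule at a time. The nitrone is neutral overall but is drawn with two formal charges, plus on N2 and minus on O8. N2 carries a double bond to C4, and C4 is a methylene end with two hydrogens. The alkene has its double bond between C9 and C5, drawn trans, with the ethyl group and the formyl group on opposite sides of it.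

Right side: one neutral molecule with a ring of five atoms, made up of N2, C4, C9, C5 and O8. Two bonds are new. C4-C9 forms, joining the methylene end to the carbon that bears the ethyl group. O8-C5 forms, joining the oxygen to the carbon that bears the formyl group. C4-N2 drops to a single bond, and C9-C5 drops to a single bond. The formal charges on N2 and O8 are gone from the drawing. C9 and C5 each hold one hydrogen on the right side and are stereocentres, with their configurations drawn in the product.

In this class two molecules become one; geometries, harmonic frequencies and energies are all computed at B3LYP-D3(BJ)/def2-SVP in the gas phase; the two reaction energies told here are taken between the separate, relaxed molecules of the two sides, as the product side's energy less the reactant side's. For this step the calculation gives a reaction energy of -31.3 kcal/mol in electronic energy and of -27.4 kcal/mol with zero-point energy: its correction is +3.9 kcal/mol. Zero-point energy is what vibrations hold even at absolute zero; where two molecules join, part of their translation and rotation turns into new vibrations, which add to the product side's zero-point energy. Class aside, over 22,029 computed steps in which two molecules become one, none larger than 28 non-hydrogen atoms, around a median of +4.5 kcal/mol, four in five of the corrections lie from +3.4 kcal/mol to +5.6 kcal/mol; where no class is known, add 4.5 kcal/mol to the electronic reaction energy and keep a margin of 1.1 kcal/mol. That count is mostly of cycloadditions, though, and a whole class of any kind can lie outside its margin. Within the class, over 494 counted steps, the correction has its median at +4.2 kcal/mol; +3.6 kcal/mol to +4.7 kcal/mol holds four of five; this step's own correction lies inside that range. Knowing the class sharpens the estimate: add 4.2 kcal/mol to the electronic reaction energy of a further step to reach the one with zero-point energy, margin 0.6 kcal/mol, that range's farthest reach from its median; the margins told here describe the correction's spread, not the reaction energy's accuracy. This step by the coarser rule: -26.8 kcal/mol, against -27.4 kcal/mol from the calculation, a gap of 0.6 kcal/mol, inside that rule's margin of 1.1 kcal/mol. With the class's median instead, -31.3 kcal/mol plus 4.2 kcal/mol makes -27.1 kcal/mol, 0.3 kcal/mol away from the computed -27.4 kcal/mol, inside the class's margin of 0.6 kcal/mol; here the class's rule comes nearer.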